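Start with the groups at the reacting atoms as you see them drawn: on the left an imine and nothing else, and on the right a carbon carrying an amino group and a vinyl group, next to a second imine, `[NH:5]=[CH2:1].[H]/N=[CH:2]/[CH:4](C=C)[NH2:9]>>[H]/[N:9]=[CH:4]/C=C.[H]/N=[CH:2]/[CH2:1][NH2:5]`. A carbon-carbon bond forms, a hydrogen-nitrogen bond forms, a carbon-carbon bond breaks, a hydrogen-nitrogen bond breaks, a carbon-nitrogen single bond becomes a double bond and a carbon-nitrogen double bond becomes a single bond: this pattern the step shares with the other members of its class, steps that start from two molecules, all from a public data set, all recomputed at one level. The class takes in which changing bonds share an atom and leaves out all else in a structure; in size the members go up to 10 non-hydrogen atoms. What is the left-hand molecule? It is methanimine, `[CH2:1]=[NH:5]`, with C1 as its methylene end, double-bonded to N5, and N5 carries one hydrogen. The right-hand molecule, `[H]/N=[CH:2]/[CH:4]([NH2:9])C=C`, has C2 as an imine carbon, double-bonded to a nitrogen with one hydrogen of its own, and C2 is joined to C4. And what does C4 carry? You can read off one hydrogen, the vinyl group and the amino nitrogen N9, and H9 is one of the two hydrogens on N9. Now, which bonds change? C1-C2 forms and C2-C4 breaks. N5-H9 forms and H9-N9 breaks. C4-N9 rises to a double bond, and C1-N5 drops to a single bond. At the saddle point the reacting atoms C1, C2, C4, N9, H9 and N5 form a ring of six atoms. What do you hold at the end? Two molecules: `[H]/[N:9]=[CH:4]/C=C`, where C4 is an imine carbon and N9 bears one hydrogen, and `[H]/N=[CH:2]/[CH2:1][NH2:5]`, where C1 is a methylene carbon linking C2 to the amino nitrogen N5. In this class two molecules meet at the saddle point; its barriers here are measured from the separated molecules, at B3LYP-D3(BJ)/def2-SVP, on that level's own geometries and harmonic frequencies, each gas ideal at 1 atm, 298.15 K. Zero-point energy, thermal enthalpy and entropy all change on the way up; the first two changes, and minus the temperature times the third, make the electronic barrier a free energy of activation. In free energy the barrier of this step reads 56.5 kcal/mol, in electronic energy 45.1 kcal/mol: they differ by the correction, +11.4 kcal/mol. Two molecules become one unit at the saddle point, so free motion turns into vibration: the entropy term alone comes to +13.1 kcal/mol. 91 steps of the class are counted: their median correction is +10.5 kcal/mol, and four of five run from +8.4 kcal/mol to +11.7 kcal/mol; this step's correction lies inside that range. A margin of 2.1 kcal/mol around the electronic barrier plus 10.5 kcal/mol took in at least four in five of these steps: keep it for a further step. On this step the rule predicts 55.6 kcal/mol, the calculation finds 56.5 kcal/mol, 0.9 kcal/mol away, inside the margin. On the same geometries the more reliable ωB97M-V/def2-TZVP gives this step an electronic barrier of 58.1 kcal/mol.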